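Groups at the reacting atoms, read straight off the drawing: `C=[C:7]1C[CH:3]=[CH:9][N:1]1O>>C=[C:7]1C[CH:3]1/[CH:9]=[N:1]/O`. The hydroxyl group sits on N1, an exocyclic methylene group sits on C7, and C3 and C9 carry one hydrogen each. What is called its class here: steps of two public data sets, computed anew, whose bonds form, break and change in order between the same elements and in the same pattern as this one's.

Reactant, spelled out for later me: a five-membered ring running N1, C7, an unlabelled ring methylene carbon, C3, C9 and back to N1. N1 is a ring nitrogen with three neighbours: C7, C9 and the hydroxyl oxygen. C7 has no hydrogen; its three neighbours are N1, the ring methylene carbon and the exocyclic methylene carbon, the last by a double bond. C3 and C9 share the one double bond in the ring. Neither side carries a formal charge, and one molecule goes to one molecule, so this is an isomerisation.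

Worth noting: C7 and C3 are both bonded to the ring methylene carbon, so they sit one atom apart, and a bond between them closes a small ring. That is what happens here. C7-C3 forms and N1-C7 breaks, which opens the five-membered ring. N1-C9 rises to a double bond, and C9-C3 drops to a single bond. Four atoms take part, N1, C7, C3 and C9, and at the saddle point they form a ring of four atoms.

New in the product: a three-membered carbon ring of C7, C3 and the methylene carbon, with C7 keeping its exocyclic double bond. C3 now bears C9 as a side chain, and that chain is an oxime, with the hydroxyl group on N1.

The geometries come from B3LYP-D3(BJ)/def2-SVP; the barriers, electronic energies in the gas phase, count from the minimum at the reactant end of the path. From M06-2X/def2-TZVP to ωB97M-V/def2-TZVP this step's barrier goes from 77.3 kcal/mol to 76.9 kcal/mol: by -0.4 kcal/mol. That move has a median of -1.6 kcal/mol in its class (196 steps computed alike) and runs from -2.2 kcal/mol to 0.0 kcal/mol in eight of ten: this step lies inside that span. What to allow for on a next step of this class computed alike: 1.6 kcal/mol around the barrier at M06-2X/def2-TZVP with the class's median added, as in eight of ten or more of these steps. For this step too the sum came within the allowance: 75.7 kcal/mol, 1.2 kcal/mol from its barrier at ωB97M-V/def2-TZVP; taken as it is, the barrier at M06-2X/def2-TZVP misses that at ωB97M-V/def2-TZVP by 0.4 kcal/mol; this step is itself among the 196 steps counted.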